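`C[C@@H:7]1[CH:3]=[C:1]([N+](=O)[O-])[CH2:9][N:5]=[N:8]1`

Two bonds break, C7-N8 and C9-N5, and in the same step the other bonds of the ring change order: C7-C3 rises to a double bond, C1-C9 rises to a double bond, C3-C1 drops to a single bond and N5-N8 rises to a triple bond. No two atoms that stand apart in the reactant become bonded. With its labels, the whole reaction reads `C[C@@H:7]1[CH:3]=[C:1]([N+](=O)[O-])[CH2:9][N:5]=[N:8]1>>C/[CH:7]=[CH:3]/[C:1]([N+](=O)[O-])=[CH2:9].[N:5]#[N:8]`.

The reactant is `C[C@@H]1C=C([N+](=O)[O-])CN=N1`, labelled `C[C@@H:7]1[CH:3]=[C:1]([N+](=O)[O-])[CH2:9][N:5]=[N:8]1`. It is a six-membered ring of four carbons and two adjacent nitrogens, and the ring runs C7, C3, C1, C9, N5, N8 and back to C7. As drawn, it holds two double bonds, one between C3 and C1 and one between N5 and N8. The substituents are few. C7 carries the methyl group and one hydrogen, and it is a stereocentre as drawn. C3 carries one hydrogen. C1 carries the nitro group, whose nitrogen and two oxygens lie outside the ring. C9 is a methylene carbon with two hydrogens.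

The ring opens into two molecules. N5 and N8 leave as dinitrogen, `N#N`. The four ring carbons stay joined as the open-chain diene `[CH2:9]=[C:1](/[CH:3]=[CH:7]/C)[N+](=O)[O-]`, in the sequence C9, C1, C3, C7. In this diene, C9 is a terminal methylene end, and the nitro group remains on C1, an inner carbon of the diene. The methyl group remains on C7, at the other end of the diene, and it is drawn on the opposite side of the double bond from C1. The stereocentre of the reactant has no counterpart in the product.

A card of this reaction's class is counted over 36 reactions that we have computed ourselves, each with a path that joins its two ends; each is, as drawn, a retro-Diels-Alder loss of dinitrogen from a 3,6-dihydropyridazine to a diene; all of them start from a 3,6-dihydropyridazine with groups beside nitrogen and on the double bond, and vary in the group on a double-bond carbon of 3,6-dihydropyridazine, with a fixed methyl group on the saturated ring carbon on the far side of the double bond. Energies are electronic energies at ωB97M-V/def2-TZVP//B3LYP-D3(BJ)/def2-SVP in the gas phase; a barrier counts from the minimum at the reactant end of the path. From 11.6 kcal/mol to 12.9 kcal/mol run the middle eight tenths of the card's barriers; the median of all is 12.3 kcal/mol. Tried on its own members, each left out in turn, the median of the others misses the calculated barrier by 0.5 kcal/mol on the mean; 97% of these estimates lie within two kcal/mol. Made without this reaction, the estimate is 12.3 kcal/mol. Calculated, the barrier is 10.1 kcal/mol. That lies under the lower end of the span of the card's middle eight tenths. The estimate missed by 2.2 kcal/mol, too high; that is larger than the card's mean error of 0.5 kcal/mol. At the saddle point, C7-N8 measures 1.84 Å to 1.90 Å in eight of ten of the card's reactions, 1.87 Å by the card's estimate and 1.92 Å in the calculation; C9-N5 measures 1.74 Å to 1.81 Å in eight of ten of the card's reactions, 1.78 Å by the card's estimate and 1.70 Å in the calculation. By how far its bonds have changed, this is an early transition state.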